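How high is the barrier for `CC/[N:1]=[C:3](\C)[N:4](C)[C:7](=O)CC(=O)OC>>CC[N:1](/[C:3](C)=[N:4]/C)[C:7](=O)CC(=O)OC`, and what does its transition state look like?

The forecaster reasoned that the two sides should lie very close in energy, since the only difference should be an ethyl against a methyl on the two nitrogens. As drawn, from left to right, this step is a 1,3-shift of an acyl group between the two nitrogens of an amidine.

Let us begin with what is drawn. On the left, N1 carries the ethyl group and a double bond to C3, while N4 carries a methyl group and C7, the carbonyl carbon of the chain that ends in the ester group. On the right, C7 sits on N1 and the double bond from C3 runs to N4. So C7-N1 forms and C7-N4 breaks, C3-N1 drops to a single bond and N4-C3 rises to a double bond.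

The forecaster concluded that the step should be close to thermoneutral and that the transition state should sit near the midpoint of the path. The forecaster pictured one elementary step through a cyclic arrangement of C7, N1, C3 and N4. It reasoned that this arrangement would force a nitrogen lone pair to approach the carbonyl carbon at a poor angle and would bend the amidine. The forecaster argued that the matching of the nitrogen lone pairs with the carbonyl should still keep the cost below that of a shift centred on carbon. It judged that the ester group should be too remote to change much. The methyl on N4 and the ethyl on N1 should make the two nitrogens similar in nucleophilicity. The methyl on C3 should help the imine nitrogen attack a little. The forecaster inferred a figure for the barrier from this balance. It expected C7-N1 and C7-N4 to be long and nearly equal at the saddle point, with the breaking bond a little the shorter.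

Now we can turn to the calculation. Barriers are counted from the reactant at its lowest located minimum; unless something else is named they are given in electronic energy, in the gas phase, at ωB97M-V/def2-TZVP//B3LYP-D3(BJ)/def2-SVP. For the step as a whole the calculation gives a reaction energy of 1.2 kcal/mol in electronic energy between the separate, relaxed molecules of the two sides at ωB97M-V/def2-TZVP//B3LYP-D3(BJ)/def2-SVP in the gas phase. The saddle point has a single imaginary frequency of 192i cm-1. The calculation places this saddle point at a barrier of 28.2 kcal/mol in electronic energy above the reactant at its lowest located minimum at ωB97M-V/def2-TZVP//B3LYP-D3(BJ)/def2-SVP in the gas phase. The blind forecast of 28.0 kcal/mol for the barrier in electronic energy above the reactant at its lowest located minimum at ωB97M-V/def2-TZVP//B3LYP-D3(BJ)/def2-SVP in the gas phase was 0.2 kcal/mol too low, which counts as a hit.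

Next come the two bonds at C7. The path opens with C7-N4 measuring 1.39 Å at the reactant end of the path, and the optimised saddle point has C7-N4 measuring 1.64 Å at the transition state. The forecast of 1.90 Å for C7-N4 was 0.26 Å too long. Turning to the new bond, the same structure has C7-N1 measuring 1.69 Å. The forecast of 1.95 Å for C7-N1 was 0.26 Å too long. The path closes with C7-N1 measuring 1.39 Å at the product end of the path. Side by side at the saddle point, C7-N1 at the transition state, 1.69 Å, is longer than C7-N4, 1.64 Å.

Lengths are one measure, and bond orders are another. Bond orders are Wiberg bond orders in the IAO basis and charges are IAO charges, at B3LYP-D3(BJ)/def2-SVP. The saddle point shows C7-N1 with a bond order of 0.61 at the transition state and C7-N4 with a bond order of 0.67. Inside the amidine unit it shows N4-C3 with a bond order of 1.40 and C3-N1 with a bond order of 1.41. For the charge on the attacking nitrogen, the calculation assigns -0.33 e on N1 at the reactant end of the path and then -0.24 e on N1 at the transition state. How far has each bond come? C7-N1 has made 52% of its change in bond order, and C7-N4 has made 42% of its change in bond order. Of the stretching of the two forming and breaking bonds in the imaginary mode, C7-N1 makes up 62%. The two forming and breaking bonds have made 47% of their change in bond order on average at the transition state. The blind forecast that the transition state would be central holds: the saddle point is central.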